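The reactant `COC[C:7]#[N+:1][N-:5][C:6](C)=[CH2:3]` carries a methoxymethyl group on C7, the carbon at the end of the triple bond to N1, and a methyl group on C6, which also holds the double bond to the methylene end C3; the product is `COC[C:7]1=[N:1][N:5]=[C:6](C)[CH2:3]1`.

As drawn, from left to right, this step is a 1,5-electrocyclisation of an N-vinyl nitrile imine.

In the reactant, the open chain runs C7, N1, N5, C6, C3, with a formal positive charge on N1 and a formal negative charge on N5. The product is a five-membered ring of these five atoms, with two adjacent nitrogens and no formal charges. The one new bond is C7-C3, which closes the ring. No pair of atoms loses its bond. C6-C3 drops to a single bond, and N5-C6 rises to a double bond. C7-N1, a triple bond in the reactant, stands as a double bond in the product. The new bond joins a carbon with two hydrogens to a carbon with none.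

The two levels differ in how the energy is computed, not in the structures: the geometries are those of B3LYP-D3(BJ)/def2-SVP; a reaction energy is the difference between the reactant and the product, each at its lowest located minimum; electronic energies in the gas phase are used throughout. At M06-2X/def2-TZVP this step's reaction energy is -45.9 kcal/mol; at ωB97M-V/def2-TZVP it is -51.0 kcal/mol: a shift of -5.1 kcal/mol. Over 153 counted steps of this class, shifts run from -6.6 kcal/mol to -5.1 kcal/mol in eight cases of ten, with a median of -5.8 kcal/mol; this step, one of those counted, lies at the upper end of that span. With a further step of this class in hand, the estimate of the reaction energy at ωB97M-V/def2-TZVP is the value at M06-2X/def2-TZVP less 5.8 kcal/mol, with a margin of 0.8 kcal/mol, as far as that span reaches from the median; such a margin covers the move from one level to the other and says nothing of the error left at the second. This step by the rule: -45.9 kcal/mol less 5.8 kcal/mol comes to -51.7 kcal/mol, where ωB97M-V/def2-TZVP gives -51.0 kcal/mol; the difference, 0.7 kcal/mol, is inside the margin; without the median shift the two values lie 5.1 kcal/mol apart.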